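`COC(=O)c1ccc([CH2:6][C:8][Cl:2])cc1`

Two bonds are at stake in this step: H6-C8 has to form and H6-C6 has to break. The reaction as drawn is `COC(=O)c1ccc([CH2:6][C:8][Cl:2])cc1>>COC(=O)c1ccc(/[CH:6]=[CH:8]\[Cl:2])cc1`.

On the left, C6 is a methylene carbon joined to the benzene ring, and it carries H6 and a second hydrogen. C8 stands at the end of the side chain, bonded to C6 and Cl2 alone. The ring holds six carbons. Across the ring from the side chain sits the ester group, a carbonyl carbon bonded to a methoxy oxygen. On the right, the former H6 sits on C8, C6 keeps its other hydrogen, and C6-C8 rises to a double bond, with Cl2 and the ring drawn on the same side of it. Cl2 stays on C8 in both drawings, and the ring and the ester group appear alike on both sides.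

The step drawn here, read from left to right, is a 1,2-shift of hydrogen in a singlet carbene.

H6 has to travel between two neighbours, C6 and C8, and the skeleton of heavy atoms stays the same in both drawings. What is open is how the energy and these bonds run between the two structures. Two conventions are needed to follow them. Unless something else is named, an energy here is an electronic energy at B3LYP-D3(BJ)/def2-SVP in the gas phase, and a barrier is counted from the minimum at the reactant end of the path. Alongside that, bond orders are Wiberg bond orders in the IAO basis and charges are IAO charges.

Take H6 with its two carbons, C6 and C8: at 4% of the stretch of the path in which the bonds change the electronic energy at B3LYP-D3(BJ)/def2-SVP in the gas phase is 3.2 kcal/mol above the minimum at the reactant end of the path, with H6-C8 at 1.90 Å (bond order 0.08), H6-C6 at 1.13 Å (0.83).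

Where does the transition state lie along the stretch? The transition state comes at 53% of the stretch of the path in which the bonds change.

And what position does it take when judged by the bond orders of H6-C8 and H6-C6? The two forming and breaking bonds have made 43% of their change in bond order at the transition state, on average: by that measure (under 40% early, over 60% late) it is central; where it lies on the way, in per cent of the stretch, is another measure. The path runs in one stage.

How high does the transition state stand above the reactant carbene? The calculation gives a barrier of 10.2 kcal/mol in electronic energy above the minimum at the reactant end of the path at B3LYP-D3(BJ)/def2-SVP in the gas phase. Beside it stands a barrier of 10.9 kcal/mol in electronic energy above the minimum at the reactant end of the path at ωB97M-V/def2-TZVP//B3LYP-D3(BJ)/def2-SVP in the gas phase.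

Where do H6-C8 and H6-C6 stand at the close of the stretch in which they change? At 100% of the stretch of the path in which the bonds change the electronic energy at B3LYP-D3(BJ)/def2-SVP in the gas phase is 22.0 kcal/mol below the minimum at the reactant end of the path, with H6-C8 at 1.13 Å (bond order 0.89), H6-C6 at 1.76 Å (0.04). At 100% of that stretch the path is not yet at its end: the energy there lies 42.3 kcal/mol above the minimum at the product end of the path. The step has a reaction energy in electronic energy between the minima at the two ends of the path at B3LYP-D3(BJ)/def2-SVP in the gas phase that comes to -64.3 kcal/mol.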